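`COC(OC)c1ccc(-[c:9]2[n:2][s:3][c:6](=O)[o:4]2)s1`

The five-membered ring carries two substituents. C9 bears a thiophene ring, and that thiophene has a dimethyl acetal group at the ring carbon on the other side of its sulfur. C6 bears a carbonyl oxygen, and its ring neighbours are S3 and O4. N2 sits between C9 and S3, and O4 closes the ring back to C9. The step as drawn is `COC(OC)c1ccc(-[c:9]2[n:2][s:3][c:6](=O)[o:4]2)s1>>COC(OC)c1ccc([C:9]#[N+:2][S-:3])s1.O=[C:6]=[O:4]`. The step drawn here, read from left to right, is a loss of carbon dioxide from a 1,3,4-oxathiazol-2-one to a nitrile sulfide. Two bonds break, C9-O4 and S3-C6. On the right-hand side C9-N2 is drawn as a triple bond, with a positive charge on N2 and a negative charge on S3.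

What would one expect from these structures? The forecaster reasoned that two sigma bonds must be loosened before the new pi systems develop, and that this cost would fix the height of the barrier. The forecaster expected the thiophene ring on C9 to help by conjugating with the emerging nitrile sulfide. The forecaster judged S3-C6 to be the softer and weaker of the two ring bonds. Breaking it first should leave a thiolate-like sulfur next to N2, and C9-O4 should still gain from oxygen donation into the forming nitrile carbon. So S3-C6 should lengthen first and C9-O4 should follow. Both changes were expected to belong to one concerted event with no intermediate. The forecaster reasoned that bond breaking would dominate and that carbon dioxide would need to be nearly linear at the saddle, so the transition state should sit about midway between the two ends.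

Now the path itself. Barriers are counted from the minimum at the reactant end of the path; unless something else is named they are given in electronic energy, in the gas phase, at B3LYP-D3(BJ)/def2-SVP. By bond order is meant the Wiberg bond order in the IAO basis, by charge the IAO charge. The two ring bonds to follow are C9-O4 and S3-C6. 26% into the stretch of the path in which the bonds change, the electronic energy at B3LYP-D3(BJ)/def2-SVP in the gas phase stands at 25.8 kcal/mol above the minimum at the reactant end of the path; C9-O4 is 1.78 Å long (bond order 0.61), S3-C6 is 2.01 Å long (0.78).

Where does the transition state lie? The transition state lies at 48% of the stretch of the path in which the bonds change. Regarding its position, the blind forecast that the transition state would be central does not hold: judged by how far the bond changes have come at the transition state, 62% on average (under 40% early, over 60% late), the transition state is late; the per cent of the stretch says where it lies on the way, which is another measure.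

How high is that saddle point? The climb comes out as a barrier of 41.5 kcal/mol in electronic energy above the minimum at the reactant end of the path at ωB97M-V/def2-TZVP//B3LYP-D3(BJ)/def2-SVP in the gas phase. The path itself gives a barrier of 33.4 kcal/mol in electronic energy above the minimum at the reactant end of the path at B3LYP-D3(BJ)/def2-SVP in the gas phase. The blind forecast of 33.0 kcal/mol for the barrier in electronic energy above the minimum at the reactant end of the path at B3LYP-D3(BJ)/def2-SVP in the gas phase lies 0.4 kcal/mol under the calculated value and counts as a hit.

Do the two ring bonds change together or one after the other? The blind forecast that S3-C6 would change before C9-O4 along the path does not hold: along the path C9-O4 changes before S3-C6. C9-O4 reaches half of its change at 32% of the stretch of the path in which the bonds change, and S3-C6 reaches half of its change at 49% of that stretch. At the transition state, C9-O4 is further along than S3-C6. The blind forecast that the path would run in one stage holds: along the path the bonds change in one stage.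

Then the same two ring bonds, C9-O4 and S3-C6, come up once more. 74% into the stretch of the path in which the bonds change, the electronic energy at B3LYP-D3(BJ)/def2-SVP in the gas phase stands at 27.3 kcal/mol above the minimum at the reactant end of the path; C9-O4 is 2.30 Å long (bond order 0.07), S3-C6 is 2.45 Å long (0.25).

The point at 74% of that stretch is not the path's end: its energy stands 19.6 kcal/mol above the minimum at the product end of the path. The calculation gives a reaction energy of 7.7 kcal/mol in electronic energy between the minima at the two ends of the path at B3LYP-D3(BJ)/def2-SVP in the gas phase. On the same geometries the more reliable ωB97M-V/def2-TZVP gives this step a reaction energy of +17.5 kcal/mol.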